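On seeing `COC[N:3]=[N+:9]=[N-:5].FC(F)C[C:2]#[CH:8]>>COC[n:3]1[n:9][n:5][c:2](CC(F)F)[cH:8]1`, the forecaster thought at once of the substituents. The step drawn here, read from left to right, is a 1,3-dipolar cycloaddition of an azide to an alkyne. Partner A is `COC[N:3]=[N+:9]=[N-:5]`, which bears N3, N5 and N9, and partner B is `[CH:8]#[C:2]CC(F)F`, which bears C2 and C8. In the drawing, N3 carries the methoxymethyl group, N9 stands in the middle of the azide chain and N5 sits at its free end. C2 carries the difluoroethyl group and C8 carries a hydrogen. N3-C8 and N5-C2 are the new bonds, and a ring of five atoms closes.

The forecaster reasoned that the methoxymethyl group on N3 would donate only weakly. It expected the difluoroethyl group on C2 to withdraw mildly and to lower the alkyne orbitals slightly. The forecaster judged that a terminal alkyne with no conjugating activation would stay a sluggish partner. It reasoned that forming one molecule from two would cost translational and rotational entropy and would raise the free-energy barrier. The forecaster also reasoned that N5 would be the more reactive end of the azide. It expected N5-C2 to be the shorter of the two new bonds at the transition state. N3-C8 should be the longer one because the methoxymethyl group on N3 would hinder it. The forecaster reasoned that the energy of the finished ring would arrive late and that the reactants would be only partly distorted. It concluded that the transition state would stand in the middle of the path.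

The calculation locates a saddle point with a single imaginary frequency of 422i cm-1. Take the bond at the substituted nitrogen: the optimised structure has N3-C8 measuring 2.16 Å at the transition state. The forecast of 2.27 Å for N3-C8 is 0.11 Å longer than the calculated value and counts as a hit. At the free end of the azide, the saddle point has N5-C2 measuring 2.22 Å, and the forecast of 2.15 Å for N5-C2 is 0.07 Å shorter than the calculated value and counts as a hit. Side by side, N5-C2 at the transition state, 2.22 Å, is longer than N3-C8, 2.16 Å. The forecast that N5-C2 would be the shorter of the two new bonds does not hold. In the product ring the same atoms show N3-C8 measuring 1.36 Å at the product end of the path and N5-C2 measuring 1.37 Å.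

How far have these bonds come? By bond order is meant the Wiberg bond order in the IAO basis, by charge the IAO charge, at B3LYP-D3(BJ)/def2-SVP. The saddle point shows an N3-C8 bond order of 0.29 at the transition state and an N5-C2 bond order of 0.28. Along the azide chain stand an N3-N9 bond order of 1.45 and an N9-N5 bond order of 2.14. Between the alkyne carbons stands a C8-C2 bond order of 2.54. N3-C8 has covered 23% of the way to its product bond order, and N5-C2 has covered 21% of the way to its product bond order. The path has a single stage, and along the path N3-C8 and N5-C2 change together. The two forming bonds have made 22% of their change in bond order on average at the transition state. As to where the saddle point stands on the path, the blind forecast that the transition state would be central does not hold: the saddle point is early.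

What remains is the energy of the step. Here the level is ωB97M-V/def2-TZVP//B3LYP-D3(BJ)/def2-SVP in the gas phase, energies are told in free energy (low modes after Grimme, 1 M) and a barrier is measured from the separated molecules, save where something else is named. Among the frontier orbitals, the gap from the HOMO of partner B to the LUMO of partner A at B3LYP-D3(BJ)/def2-SVP, 6.9 eV, is smaller than the gap from the HOMO of partner A to the LUMO of partner B at B3LYP-D3(BJ)/def2-SVP, 8.0 eV. For the cost of reaching the saddle-point shape, the electronic distortion energy of partner B at B3LYP-D3(BJ)/def2-SVP in the gas phase, 8.3 kcal/mol, is smaller than that of partner A, 18.5 kcal/mol. Against this cost stands an electronic interaction energy of -13.7 kcal/mol between the two distorted partners at the transition state at B3LYP-D3(BJ)/def2-SVP in the gas phase. The purely electronic climb comes out as a barrier of 13.0 kcal/mol at B3LYP-D3(BJ)/def2-SVP in the gas phase, in electronic energy, above the separated molecules. The finished ring lies at a reaction energy of -59.1 kcal/mol at ωB97M-V/def2-TZVP//B3LYP-D3(BJ)/def2-SVP in the gas phase, in free energy (low modes after Grimme, 1 M), between the separate, relaxed molecules of the two sides. For the height of the free-energy barrier, level after level on the same structures (the saddle point and the minima on both sides, from B3LYP-D3(BJ)/def2-SVP), the barrier in free energy (low modes after Grimme, 1 M) above the separated molecules in the gas phase reads 25.2 kcal/mol at B3LYP-D3(BJ)/def2-SVP, 30.5 kcal/mol at B3LYP/6-31G(d), 33.6 kcal/mol at M06-2X/def2-TZVP, 33.3 kcal/mol at ωB97X-D/def2-TZVP and 31.2 kcal/mol at ωB97M-V/def2-TZVP. The blind forecast of 34.0 kcal/mol for the barrier in free energy (low modes after Grimme, 1 M) above the separated molecules at ωB97M-V/def2-TZVP//B3LYP-D3(BJ)/def2-SVP in the gas phase lies 2.8 kcal/mol over the calculated value.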